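The forecaster saw the structures, the bonds that change, the level and the medium, and it saw no calculated number. The reaction as drawn: `[C@H]1(C[C@H](C1)[N:4](Cc1cc(Cl)c(cc1)Br)[C@@H]1[C@@H]2CC[C@H]1CNC2)c1ccc(cc1)C.C=C[CH2:1][Br:2]>>C=C[CH2:1][N@+:4](Cc1ccc(Br)c(Cl)c1)([C@H]1C[C@H](c2ccc(C)cc2)C1)[C@@H]1[C@@H]2CC[C@H]1CNC2.[Br-:2]`. In kind, the step is an SN2 attack on an alkyl halide by a tertiary amine.

What can be read off the drawing alone? On the left stand two neutral molecules. N4 carries three carbon substituents: a benzyl group, a cyclobutyl ring and a bridged bicyclic carbon. On the right N4 carries a fourth, the allyl group, and a positive charge, and bromide stands apart as an anion. N4-C1 forms and C1-Br2 breaks.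

What can be reasoned from there? The forecaster pictured a backside attack of the lone pair of N4 on C1. It reasoned that two neutral molecules would become a cation and an anion. It argued that this separation of charge would be poorly stabilised and would push the barrier up. It thought that the vinyl group next to C1 would lower the barrier. It also thought that bromide, as a good leaving group, and the large substrate would help. The forecaster argued that the three substituents on N4 would raise the barrier. They should also keep N4 farther from C1 than in a small amine. The forecaster expected C1-Br2 to be clearly stretched at the saddle point, and it expected N4-C1 to remain longer than in the product. The forecaster concluded with one figure for the barrier and one length for each of the two bonds.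

So what has to be known? The height of the barrier, and the two lengths at the transition state.

A neural network potential named OrbMol v2 yielded both geometries and energies. Barriers start from the separated molecules, in gas-phase electronic energy, save where noted.

How high, then? In the calculation this step has a barrier that comes to 26.1 kcal/mol. The blind guess of 17.0 kcal/mol for the barrier lay 9.1 kcal/mol too low. The barrier is that of one initial conformer.

What do the two bonds look like at the transition state? GFN2-xTB gave the Wiberg bond orders and the charges. The computed structure shows an N4-C1 bond order of 0.37 in the transition state beside a C1-Br2 bond order of 0.42.

The lengths are the next thing to ask for. Take the carbon-bromine bond. The allyl bromide has C1-Br2 at 1.96 Å at the reactant end of the path. The saddle point has C1-Br2 of length 2.61 Å in the transition state. The guess of 2.48 Å for C1-Br2 lay 0.13 Å too short.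

The remaining question concerns the bond to nitrogen. The product shows N4-C1 of length 1.53 Å at the path's product end, and the saddle point shows N4-C1 at 1.99 Å at the saddle point. The forecast of 2.12 Å for N4-C1 came out 0.13 Å too long. The potential mimics ωB97M-V in def2-TZVPD.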